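What is the barrier of this step, and what can I carry from it to a further step of the same class?

Start with the groups, as drawn in `O=[C:2]1[CH2:1][C:7](F)(F)[CH2:3]1>>O=[C:2]=[CH2:1].F[C:7](F)=[CH2:3]`. The reactant `O=[C:2]1[CH2:1][C:7](F)(F)[CH2:3]1` is a four-membered ring of carbon atoms. C2 carries the carbonyl oxygen, C7 carries two fluorine atoms, and C1 and C3 are the methylene carbons between them, each bearing two hydrogens. As drawn, from left to right, this step is a [2+2] cycloreversion of a cyclobutanone to a ketene and an alkene. Two bonds of the ring break, C1-C7 and C3-C2, and each of them joins a methylene carbon to one of the two substituted carbons. The four ring atoms end up in two molecules. C1-C2 rises to a double bond in the ketene `[CH2:1]=[C:2]=O`, where C2 now bears two double bonds, one to oxygen and one to C1. C7-C3 rises to a double bond in the alkene `[CH2:3]=[C:7](F)F`, where C7 bears its two fluorine atoms.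

Both barriers count from the reactant at its lowest located minimum, at B3LYP-D3(BJ)/def2-SVP, with geometries and harmonic frequencies of that level, as an ideal gas at 298.15 K and 1 atm; in this class one molecule passes through the saddle point. The Gibbs free energy of activation is the electronic barrier plus the changes in zero-point energy and thermal enthalpy, plus the entropy term, which is minus the temperature times the change in entropy. In electronic energy the barrier is 54.7 kcal/mol, in free energy 52.8 kcal/mol: this step's correction comes to -1.9 kcal/mol. The entropy term alone comes to -0.5 kcal/mol: a single molecule keeps its translation and nearly all its rotation on the way to the saddle point. 53 steps counted for the class: a median correction of -1.9 kcal/mol, four in five between -2.7 kcal/mol and -1.4 kcal/mol; this step's correction lies inside that range. On a further step of the class take 1.9 kcal/mol off the electronic barrier and keep a margin of 0.8 kcal/mol: that held in at least four of five counted steps. Applied here the rule yields 52.8 kcal/mol, the calculation 52.8 kcal/mol; that leaves 0.0 kcal/mol, which is inside the margin.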